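Only the drawing can be trusted before any calculation, so start there. The step in question is drawn as `C[C:6]#[N+:1][N-:2]/[C:5](C)=[N:4]/c1ccc([N+](=O)[O-])cc1>>C[c:6]1[n:1][n:2][c:5](C)[n:4]1-c1ccc([N+](=O)[O-])cc1`. C6 carries a methyl group and is triply bonded to N1. N1 is joined to N2, and the drawing puts a formal positive charge on N1 and a formal negative charge on N2. N2 is joined to C5, which carries a second methyl group and a double bond to N4. N4 carries a nitrophenyl ring, with the nitro group para to the ring carbon attached to that nitrogen.

As drawn, from left to right, this step is a ring closure of an N-imidoyl nitrile imine to a 4H-1,2,4-triazole.

What has to happen to the bonds? C6-N4 forms, and nothing in the drawing breaks. The product holds a five-membered ring. Before any bond is graded, the terms need fixing: by bond order is meant the Wiberg bond order in the IAO basis, by charge the IAO charge. Drawn with localised bonds, the product has N2-C5 rising to a double bond and C5-N4 dropping to a single bond, while C6-N1 goes from triple to double.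

That leaves several things to settle. Do the two atoms that must join carry opposite charges? How much of the new bond exists at the saddle point? Have the neighbouring bonds moved by then? How high is the climb, and where does the step end?

Take the charges. The calculation places a charge of 0.11 e on C6 at the reactant end of the path beside a charge of 0.17 e on C6 at the transition state. The nitrogen end shows a charge of -0.36 e on N4 at the reactant end of the path and a charge of -0.35 e on N4 at the transition state.

Now the geometry of the saddle point. The optimised structure has C6-N4 measuring 2.44 Å, against C6-N4 measuring 1.39 Å at the product end of the path. How much bonding does that distance carry? The saddle point holds a bond order of 0.18 for C6-N4 at the transition state, and C6-N4 has covered 11% of the way to its product bond order. And the neighbouring bonds? The same structure shows a bond order of 1.24 for N2-C5, a bond order of 2.29 for C6-N1 and a bond order of 1.59 for C5-N4.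

Where does this point lie between the two ends? The transition state is early. Does anything interrupt the way from one end to the other? The path runs in one stage.

Any height needs its terms stated: the level is B3LYP-D3(BJ)/def2-SVP in the gas phase and the energies are given in electronic energy, unless something else is named; a barrier is counted from the minimum at the reactant end of the path. Does the height hang on one functional or basis set? With the saddle point and the minima on both sides kept as optimised at B3LYP-D3(BJ)/def2-SVP, the barrier in electronic energy above the minimum at the reactant end of the path in the gas phase comes to 5.8 kcal/mol at B3LYP-D3(BJ)/def2-SVP, 5.6 kcal/mol at B3LYP-D3(BJ)/def2-TZVP, 5.9 kcal/mol at PBE0-D3(BJ)/def2-SVP and 5.9 kcal/mol at ωB97X-D/def2-TZVP. Does a surrounding continuum move it? Going from the gas phase to the SMD (solvation model based on density) continuum model of acetonitrile at B3LYP-D3(BJ)/def2-SVP, in electronic energy, moves the barrier, counted from the minimum at the reactant end of the path, by 0.8 kcal/mol, which counts as about the same. Where does the step end? It ends with a reaction energy in electronic energy between the minima at the two ends of the path at B3LYP-D3(BJ)/def2-SVP in the gas phase that comes to -46.8 kcal/mol. B3LYP-D3(BJ)/def2-SVP puts this step's reaction energy too high: on the same geometries ωB97M-V/def2-TZVP gives -54.4 kcal/mol.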